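The question is which bonds change in `C[Si](C)(C)C[C:2]([C-:9](C#N)[N+:6](C)=[CH2:8])=[O:3]>>C[Si](C)(C)C[C:2]1=[C:9](C#N)[N:6](C)[CH2:8][O:3]1`, where the transition state lies between the two ends, and how high the barrier is.

C8 is a methylene end, double-bonded to N6, and N6 carries a methyl group and a formal positive charge. Next to N6 stands C9, with a formal negative charge and the cyano group. C9 is also bonded to C2, the carbonyl carbon, and C2 holds O3 and the trimethylsilylmethyl group. The atoms O3, C2, C9, N6 and C8 form an open chain, so joining its two ends gives a five-membered ring.

As drawn, from left to right, this step is a ring closure of an acyl azomethine ylide to a 4-oxazoline.

As drawn, one bond forms, C8-O3, and no bond breaks. In the drawing of the product, C2-O3 drops to a single bond, N6-C8 drops to a single bond, and C9-C2 rises to a double bond. The cyano group stays on C9, the trimethylsilylmethyl group stays on C2, and the formal charges are gone. How far has the new contact come at the transition state, and where do the bonds around it stand? What happens to the charges on the two atoms being joined?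

The charges are IAO charges and the bond orders are of Wiberg's kind, in the IAO basis, at B3LYP-D3(BJ)/def2-SVP.

The optimised transition state has C8-O3 measuring 2.03 Å at the transition state, and the path ends with C8-O3 measuring 1.46 Å at the product end of the path. In terms of bond order, C8-O3 has covered 35% of the way to its product bond order at the transition state. The bond order of the new contact is given by C8-O3 with a bond order of 0.37. Around it the same structure has C9-C2 with a bond order of 1.31, N6-C8 with a bond order of 1.45 and C2-O3 with a bond order of 1.43.

Now the two atoms being joined. The open chain starts with a charge of -0.19 e on C8 at the reactant end of the path and a charge of -0.49 e on O3. The saddle point has a charge of -0.03 e on C8 at the transition state and a charge of -0.45 e on O3.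

Where, then, does this structure lie on the path? In the calculation, the saddle point is early, and along the path the bonds change in one stage.

How high is the climb to it? What follows is electronic energy at ωB97M-V/def2-TZVP on geometries from B3LYP-D3(BJ)/def2-SVP in the gas phase wherever nothing else is named, with each barrier counted from the reactant at its lowest located minimum. The step has a 7.3 kcal/mol barrier in electronic energy above the reactant at its lowest located minimum at ωB97M-V/def2-TZVP//B3LYP-D3(BJ)/def2-SVP in the gas phase.

Where does the step end? The closed ring stands at a reaction energy of -9.1 kcal/mol in electronic energy between the separate, relaxed molecules of the two sides at ωB97M-V/def2-TZVP//B3LYP-D3(BJ)/def2-SVP in the gas phase.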